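`O=c1o[cH:9][c:3](-c2ccccc2)[cH:4][cH:8]1.Br[C:6]#[CH:7]>>O=C1O[C@H:9]2[C:3](c3ccccc3)=[CH:4][C@@H:8]1[CH:7]=[C:6]2Br`

`O=c1o[cH:9][c:3](C(F)(F)F)[cH:4][cH:8]1.Br[C:6]#[CH:7]>>O=C1O[C@@H:9]2[C:3](C(F)(F)F)=[CH:4][C@H:8]1[CH:7]=[C:6]2Br`

The pair shown is made of two reactions of a single class: from left to right as drawn, a Diels-Alder reaction of a 2-pyrone with an alkyne each time.

The phenyl member and the trifluoromethyl member have the same alkyne on the left-hand side, with bromine on C6 and hydrogen on C7. Beside it stands a six-membered pyrone ring, in which the ring oxygen is bonded to C9 and the ring runs on through C3, C4 and C8 to the carbonyl carbon. The right-hand side of each reaction is a single bicyclic molecule. Its two new bonds are C8-C7 and C9-C6. They close a six-membered carbocycle of C9, C3, C4, C8, C7 and C6, bridged between C8 and C9 by the ester group of the former pyrone. No connection between two atoms is gone; what is gone are multiple bonds. C7-C6, a triple bond on the left-hand side, is a double bond on the right-hand side. C8-C4 drops to a single bond, C3-C9 drops to a single bond, and C4-C3 rises to a double bond. The one group that is changed is the group on C3: phenyl in the phenyl member, trifluoromethyl in the trifluoromethyl member. On the left-hand side it sits on a ring atom next to C9, one end of a new bond, with C4 between C3 and C8. On the right-hand side it sits on the same carbon, now one end of the C4-C3 double bond and still next to C9.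

Lower means further towards the negative; at 1.0 kcal/mol or less apart, two reaction energies are too close to call; neither the level nor the medium changes: each number is a reaction energy at B3LYP-D3(BJ)/def2-SVP in the gas phase; right-hand side less left-hand side, taken between the separate, relaxed molecules of the two sides: that is either member's reaction energy; reactants and products keep the structures optimised at B3LYP-D3(BJ)/def2-SVP, where their harmonic frequencies are computed as well; the conditions behind a free energy are an ideal gas at 1 atm for each molecule, and 298.15 K; two molecules end as one in both reactions: translation and rotation are given up for vibration, a loss of entropy that the free energy counts and the electronic energy does not.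

For the reaction energy in electronic energy the calculation returns -45.1 kcal/mol for the phenyl member and -43.6 kcal/mol for the trifluoromethyl member; the difference comes to 1.5 kcal/mol, and the lower value belongs to the phenyl member.

The phenyl member's reaction energy in free energy amounts to -28.9 kcal/mol, the trifluoromethyl member's to -27.1 kcal/mol, so that the phenyl member lies 1.8 kcal/mol lower.

The trifluoromethyl member's reaction energy less the phenyl member's equals the energy of an exchange on paper, in which the trifluoromethyl member's reaction runs forwards and the phenyl member's backwards.

The shifts from electronic energy to free energy are +16.2 kcal/mol (the phenyl member) and +16.5 kcal/mol (the trifluoromethyl member); the difference was +1.5 kcal/mol and becomes +1.8 kcal/mol: a change of 0.3 kcal/mol.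

Within the class (533 counted pairs from 315 reactions), this change of the kind of energy shifts a reaction energy by 17.9 kcal/mol and the difference within a pair by 0.6 kcal/mol, median sizes; in eight pairs out of ten the difference changes by at most 1.9 kcal/mol; ranking is possible in electronic energy for 414 pairs: in free energy the ranking comes out the same in 359, opposite in 2, too close to call in 53; that count includes this pair.

For a pair of the class that was not counted, take the difference in free energy to be its value in electronic energy: within 1.9 kcal/mol of that value eight times out of ten; in 359 of the 414 ranked pairs the lower member stays the same; the 0.6 kcal/mol of a difference compares with 17.9 kcal/mol for a reaction energy on its own: at least double; the accuracy of the harmonic treatment is not what these counts test.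

Carried over unchanged, this pair's difference would be off by 0.3 kcal/mol, within the 1.9 kcal/mol allowed; the ranking is the same both times: the phenyl member lies lower in electronic energy and in free energy.

How often such an estimate holds was counted on some computed cases of the class; for further cases it may hold less often.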